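`[CH2:1]1[CH2:4][C@@H:6]([CH2:7][CH2:3][C@H:8]1[n:2]1ncc2c1nc(-c1ccc(NC(NC)=O)cc1)nc2N1C[C@H]2CC[C@H](O2)C1)[O:5]C`

We start at the whiteboard with the rings. A pyrazole is fused to a pyrimidine, and that fused core carries everything else. The pyrimidine holds a benzene ring, which bears a methyl urea at its para position, and it also holds a bridged morpholine through the morpholine nitrogen. The pyrazole nitrogen N2 is bonded to C8 of a cyclohexane, and C6, across that ring, carries a methoxy group through O5.

Here is the molecule: `[CH2:1]1[CH2:4][C@@H:6]([CH2:7][CH2:3][C@H:8]1[n:2]1ncc2c1nc(-c1ccc(NC(NC)=O)cc1)nc2N1C[C@H]2CC[C@H](O2)C1)[O:5]C`

We read the moving part as the ring C8-C1-C4-C6-C7-C3, and we keep our eyes on C8 and C6 as we walk around it. The step is a cyclohexane ring moving out of its chair. N2 on C8 is equatorial and O5 on C6 is equatorial in the starting chair. The source of both geometries and energies is OrbMol v2 (a neural network potential). The ring sets out as a chair and ends as a twist-boat.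

The forecaster saw both ring substituents sitting equatorial, which made them trans across the ring and left the chair essentially free of axial crowding. Leaving that chair meant passing through a half-chair-like region where several ring torsions approached eclipsing, and the forecaster took this torsional strain as the origin of the barrier, anchoring on unsubstituted cyclohexane. A twist-boat, the forecaster reasoned, could keep N2 and O5 pseudo-equatorial, with neither pointing into the ring's interior. The main concern was the large heteroaromatic group on N2, as the hydrogens on C1 and C3 shifted against the pyrazole carbon-hydrogen (the forecaster's mistake, since that bond points away and it is the other pyrazole nitrogen that lies near them) and the pyrimidine nitrogen while C8 distorted; a slight rotation of that group could relieve this at a small cost, and the barrier could climb a little. The methoxy group looked small, flexible and too far away for contact, and the urea, aryl and bridged morpholine portions looked like spectators. The forecaster therefore settled on values close to the parent ring, with the barrier slightly raised and the twist-boat about as high as in the parent.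

The potential imitates ωB97M-V in def2-TZVPD. Now we read the profile, starting from the chair. Energies are gas-phase electronic energy, measured from the starting minimum. The calculation shows a barrier of 10.6 kcal/mol. The barrier rests on one initial conformer. For the barrier the forecast was 10.8 kcal/mol, 0.2 kcal/mol too high. The second minimum sits 5.0 kcal/mol above the first. On end minus start the forecaster named 5.8 kcal/mol, which is 0.8 kcal/mol too high. We also read a return barrier of 5.6 kcal/mol. The ring's puckering amplitude moves from 0.58 Å through 0.59 Å at the top of the barrier to 0.78 Å. This is the first leg of a ring inversion; the way on to the other chair was not computed.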